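`COc1ccc([N:5]=[N+:8]=[N-:9])cc1.CO[C:3]#[CH:7]`

Start with a ring of five atoms: at the saddle point the reacting atoms N5, N8, N9, C7 and C3 form it, and this ring is where the bonds change. Here is the reaction as drawn: `COc1ccc([N:5]=[N+:8]=[N-:9])cc1.CO[C:3]#[CH:7]>>COc1ccc(-[n:5]2[n:8][n:9][cH:7][c:3]2OC)cc1`. As drawn, from left to right, this step is a 1,3-dipolar cycloaddition of an azide to an alkyne.

Now read the structures from left to right. The azide carries its chain of three nitrogens, N5, N8 and N9, on a benzene ring with a methoxy group at the para position. The alkyne has a methoxy group on C3 and a hydrogen on C7. Which new bonds does the product need? Two bonds form, N5-C3 and N9-C7. The carbon with the methoxy group, C3, thus ends up bonded to N5, the nitrogen on the benzene ring. Meanwhile N5, N8 and N9 stay linked in a row, and C3 stays bonded to C7.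

What are the open questions for you? How high is the barrier to this step, and how far does that number differ from one level of theory to another for this one saddle point? The saddle point and the minima on both sides were optimised at B3LYP-D3(BJ)/def2-SVP, and each other level you will meet is a single point on those geometries.

The level is B3LYP-D3(BJ)/def2-SVP in the gas phase, the energies are given in electronic energy and a barrier is counted from the separated molecules, unless something else is named.

So what does the geometry's own level give? You get a 12.9 kcal/mol barrier at B3LYP-D3(BJ)/def2-SVP in the gas phase, in electronic energy, above the separated molecules. Now keep the functional and swap the basis set: on those same geometries you find an 11.6 kcal/mol barrier at B3LYP-D3(BJ)/6-31G(d)//B3LYP-D3(BJ)/def2-SVP in the gas phase, in electronic energy, above the separated molecules. And where functional and basis set both differ? There the calculation finds an 18.3 kcal/mol barrier at ωB97M-V/def2-TZVP//B3LYP-D3(BJ)/def2-SVP in the gas phase, in electronic energy, above the separated molecules.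

Turn now to the two ends of the path. What separates the product from the reactants? Take the levels in the same sequence. You start from a -77.4 kcal/mol reaction energy at B3LYP-D3(BJ)/def2-SVP in the gas phase, in electronic energy, between the separate, relaxed molecules of the two sides. Next stands a -79.8 kcal/mol reaction energy at B3LYP-D3(BJ)/6-31G(d)//B3LYP-D3(BJ)/def2-SVP in the gas phase, in electronic energy, between the separate, relaxed molecules of the two sides. Then comes a -78.5 kcal/mol reaction energy at ωB97M-V/def2-TZVP//B3LYP-D3(BJ)/def2-SVP in the gas phase, in electronic energy, between the separate, relaxed molecules of the two sides.

Back to the saddle point. How far does each single point stand from the geometry's own level? Begin with the swapped basis set. With B3LYP-D3(BJ)/def2-SVP as the reference, B3LYP-D3(BJ)/6-31G(d)//B3LYP-D3(BJ)/def2-SVP gives a barrier, counted from the separated molecules, that is 1.3 kcal/mol lower, in electronic energy in the gas phase. Finally, for the other functional, with B3LYP-D3(BJ)/def2-SVP as the reference, ωB97M-V/def2-TZVP//B3LYP-D3(BJ)/def2-SVP gives a barrier, counted from the separated molecules, that is 5.4 kcal/mol higher, in electronic energy in the gas phase.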